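What is the barrier of the step `Fc1cccc([N+:8]#[C-:5])c1.CO[c:6]1[n:11][n:2][c:3](OC)[n:7][n:4]1>>CO[C@@:6]12[C:5](=[N:8]c3cccc(F)c3)[C@@:3](OC)([N:2]=[N:11]1)[N:7]=[N:4]2`, and how does its value depend on the kind of energy and on the point from which it is counted?

Each of the ring carbons C3 and C6 carries a methoxy group and has two ring nitrogens as neighbours: N2 and N7 beside C3, N4 and N11 beside C6. C5 is the terminal carbon of the isocyanide and is bound only to N8, which bears an aryl ring with fluorine in the meta position. Two bonds form, C5-C6 and C5-C3, so C5 joins both ring carbons and N8 stays on C5 by a double bond. N2-N11 and N4-N7 rise to double bonds. The step drawn here, read from left to right, is a [4+1] cycloaddition of an isocyanide to a 1,2,4,5-tetrazine.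

The forecaster reasoned that the lone pair of the isocyanide would donate into the low-lying empty orbital of the tetrazine. The methoxy groups on C3 and C6 should feed electron density into the ring and blunt its electrophilicity, and the forecaster thought the meta fluorine would make C5 a poorer donor. It concluded that these effects should push the barrier above that of an unsubstituted tetrazine. The forecaster expected the change from isocyanide to imine and the two new sigma bonds to release energy. It thought the lost ring stabilization and the bridged bicyclic cage would cost part of that gain, and it concluded that the step should stay downhill.

The setting, unless another is named: electronic energy, ωB97M-V/def2-TZVP//B3LYP-D3(BJ)/def2-SVP, the gas phase, with a barrier measured from the separated molecules. The calculation gives a barrier of 21.5 kcal/mol at ωB97M-V/def2-TZVP//B3LYP-D3(BJ)/def2-SVP in the gas phase, in electronic energy, above the separated molecules. The blind forecast of 23.0 kcal/mol for the barrier in electronic energy above the separated molecules at ωB97M-V/def2-TZVP//B3LYP-D3(BJ)/def2-SVP in the gas phase lies 1.5 kcal/mol over the calculated value and counts as a hit.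

With zero-point energy the step shows a barrier of 22.0 kcal/mol at ωB97M-V/def2-TZVP//B3LYP-D3(BJ)/def2-SVP in the gas phase, in electronic energy with zero-point energy, above the separated molecules. The enthalpy of activation is the heat content of the saddle point minus that of the starting molecules, with zero-point and thermal energy counted in. For this step it comes to a barrier of 21.8 kcal/mol at ωB97M-V/def2-TZVP//B3LYP-D3(BJ)/def2-SVP in the gas phase, in enthalpy, above the separated molecules. Free energy comes next, with a barrier of 32.8 kcal/mol at ωB97M-V/def2-TZVP//B3LYP-D3(BJ)/def2-SVP in the gas phase, in free energy (harmonic, 1 atm), above the separated molecules. Going from electronic energy to free energy (harmonic, 1 atm) at B3LYP-D3(BJ)/def2-SVP in the gas phase raises the barrier, counted from the separated molecules, by 11.3 kcal/mol. Treating the low modes after Grimme produces a barrier of 35.2 kcal/mol at ωB97M-V/def2-TZVP//B3LYP-D3(BJ)/def2-SVP in the gas phase, in free energy (low modes after Grimme, 1 atm), above the separated molecules. A change of standard state leads to a barrier of 30.9 kcal/mol at ωB97M-V/def2-TZVP//B3LYP-D3(BJ)/def2-SVP in the gas phase, in free energy (harmonic, 1 M), above the separated molecules. That standard state with the low modes after Grimme yields a barrier of 33.3 kcal/mol at ωB97M-V/def2-TZVP//B3LYP-D3(BJ)/def2-SVP in the gas phase, in free energy (low modes after Grimme, 1 M), above the separated molecules.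

The count can also begin at the complex of the two partners, the minimum at the reactant end of the path. From that zero the saddle point stands at a barrier of 27.8 kcal/mol at ωB97M-V/def2-TZVP//B3LYP-D3(BJ)/def2-SVP in the gas phase, in electronic energy, above the complex of the two partners. In free energy the same zero carries a barrier of 29.1 kcal/mol at ωB97M-V/def2-TZVP//B3LYP-D3(BJ)/def2-SVP in the gas phase, in free energy (harmonic, 1 M), above the complex of the two partners. Counted from the complex of the two partners the barrier in electronic energy at B3LYP-D3(BJ)/def2-SVP in the gas phase is 8.9 kcal/mol higher than counted from the separated molecules. Keep basis-set superposition in mind: with a double-zeta basis, partners that sit close use each other's basis functions, so the complex and the saddle point both come out a few kcal/mol too low relative to the separated molecules.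

Where does the step lead? The two sides differ by a 3.4 kcal/mol reaction energy at ωB97M-V/def2-TZVP//B3LYP-D3(BJ)/def2-SVP in the gas phase, in electronic energy, between the separate, relaxed molecules of the two sides. The blind forecast of -21.0 kcal/mol for the reaction energy in electronic energy between the separate, relaxed molecules of the two sides at ωB97M-V/def2-TZVP//B3LYP-D3(BJ)/def2-SVP in the gas phase lies 24.4 kcal/mol under the calculated value. The path itself has a 9.4 kcal/mol reaction energy at ωB97M-V/def2-TZVP//B3LYP-D3(BJ)/def2-SVP in the gas phase, in electronic energy, between the minima at the two ends of the path. Its companion is a 12.2 kcal/mol reaction energy at B3LYP-D3(BJ)/def2-SVP in the gas phase, in electronic energy, between the minima at the two ends of the path.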